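`CC(C)O[C@H:7]([O:5][CH:3]=[CH2:9])[CH:4]=[CH2:6]>>CC(C)O/[CH:7]=[CH:4]\[CH2:6][CH2:9][CH:3]=[O:5]`

`c1cc([C@@H:7]([O:5][CH:3]=[CH2:9])[CH:4]=[CH2:6])ccn1>>c1cc(/[CH:7]=[CH:4]\[CH2:6][CH2:9][CH:3]=[O:5])ccn1`

The pair shown is made of two reactions of a single class: from left to right as drawn, a Claisen-type [3,3]-sigmatropic rearrangement of an allyl vinyl or allyl aryl ether, sulfide or amine each time.

The isopropoxy member and the 4-pyridyl member share the same six labelled atoms and the same bond changes among them. The left-hand side of each is one molecule with the open-chain sequence C9, C3, O5, C7, C4, C6: a vinyl group, C9 to C3, is bound through O5 to C7, and C7 also carries another vinyl group, C4 to C6, along with a hydrogen and the varied group. The right-hand side of each is again one molecule, an aldehyde with C3 as its carbonyl carbon and O5 as its oxygen. C9-C6 forms and O5-C7 breaks. C3-O5 rises to a double bond, and C7-C4 rises to a double bond. C9-C3 drops to a single bond, and C4-C6 drops to a single bond. The one group that is changed sits on C7: an isopropoxy group, bound through its oxygen, in the isopropoxy member, and a 4-pyridyl ring, bound through a ring carbon, in the 4-pyridyl member. On both sides of each reaction this group stands directly on C7, an atom whose bonds change.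

One definition serves both members: right-hand side less left-hand side, taken between the reactant and the product, each at its lowest located minimum; structures are not part of the comparison: reactants and products are those optimised at B3LYP-D3(BJ)/def2-SVP for both levels; lower means further towards the negative; at 1.0 kcal/mol or less apart, two reaction energies are too close to call; the reaction energies compared are electronic ones, for the gas phase.

The isopropoxy member has a reaction energy of -15.5 kcal/mol at B3LYP/def2-SVP, the 4-pyridyl member one of -20.4 kcal/mol: a difference of 4.9 kcal/mol, and the 4-pyridyl member lies lower.

The isopropoxy member's reaction energy at B3LYP-D3(BJ)/def2-SVP amounts to -16.8 kcal/mol, the 4-pyridyl member's to -18.9 kcal/mol; the 4-pyridyl member's reaction energy is the lower of the two, by 2.1 kcal/mol.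

Subtracting the isopropoxy member's reaction energy from the 4-pyridyl member's gives the energy of a formal exchange: the 4-pyridyl member's reaction forwards, the isopropoxy member's backwards.

On going from B3LYP/def2-SVP to B3LYP-D3(BJ)/def2-SVP the reaction energy of the isopropoxy member shifts by -1.3 kcal/mol, the one of the 4-pyridyl member by +1.5 kcal/mol: the difference goes from -4.9 kcal/mol to -2.1 kcal/mol, a change of 2.8 kcal/mol.

For 1,479 pairs from 1,517 reactions of the class, one reaction energy shifts by 1.5 kcal/mol and a pair's difference by 0.7 kcal/mol (median sizes); in eight pairs out of ten the difference changes by 1.5 kcal/mol at most; a lower member can be named at B3LYP/def2-SVP in 1,088 pairs: at B3LYP-D3(BJ)/def2-SVP the same member is lower in 931, the other in 5, and the call is too close in 152; this pair was itself counted.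

For a pair of the class that was not counted, take the difference as it stands at B3LYP/def2-SVP and use that value at B3LYP-D3(BJ)/def2-SVP: eight pairs out of ten stay within 1.5 kcal/mol; of the 1,088 ranked pairs the ranking survives in 931; for a single reaction energy the median shift is 1.5 kcal/mol, two times the difference's 0.7 kcal/mol or more; the counts compare one setting with the other and give no verdict on either level.

This pair: a change of 2.8 kcal/mol in the difference, outside the 1.5 kcal/mol that covers eight pairs in ten; at B3LYP/def2-SVP as at B3LYP-D3(BJ)/def2-SVP, the lower reaction energy belongs to the 4-pyridyl member.

How often such an estimate holds was counted on some computed cases of the class; for further cases it may hold less often.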